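`[N-:2]=[N+:5]=[O:6].C1CC1[CH:3]=[CH2:8]`

Two bonds have to be made here, O6-C8 and N2-C3, in `[N-:2]=[N+:5]=[O:6].C1CC1[CH:3]=[CH2:8]>>C1CC1[C@@H:3]1[N:2]=[N:5][O:6][CH2:8]1`. As drawn, from left to right, this step is a 1,3-dipolar cycloaddition of nitrous oxide to an alkene. The drawing shows no bond lost outright: O6-N5 drops to a single bond, and C8-C3 drops to a single bond. One starting molecule is nitrous oxide, a chain of three atoms, N2, N5 and O6, with a formal minus charge on the end nitrogen N2 and a formal plus charge on the middle nitrogen N5. The other is an alkene: C8 is a methylene end with two hydrogens, and C3 has one hydrogen and carries a cyclopropyl group. The product side is one molecule, a five-membered ring running C3, N2, N5, O6, C8, with a double bond between the two nitrogens and no formal charges. C3 is now a stereocentre, drawn with one configuration, bearing its hydrogen, the cyclopropyl group, N2 and C8.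

Reaction energies are differences between the separate, relaxed molecules of the two sides; electronic energies in the gas phase are used throughout; the geometries come from B3LYP-D3(BJ)/def2-SVP and stay the same at both levels. The reaction energy of this step is -6.8 kcal/mol at B3LYP-D3(BJ)/def2-SVP, -11.2 kcal/mol at ωB97M-V/def2-TZVP: the reaction energy shifts by -4.4 kcal/mol. Within the class, over 152 counted steps, the shift has a median of -5.0 kcal/mol, eight of ten from -6.2 kcal/mol to -3.9 kcal/mol; this step, one of those counted, lies inside that span. Given a further step of the class, take 5.0 kcal/mol off its reaction energy at B3LYP-D3(BJ)/def2-SVP to estimate the one at ωB97M-V/def2-TZVP, give or take 1.2 kcal/mol, that span's farthest reach from its median; the margin is on the shift between the two levels alone, not on how accurate either level is. On this step: -6.8 kcal/mol less 5.0 kcal/mol gives -11.8 kcal/mol; the value computed at ωB97M-V/def2-TZVP is -11.2 kcal/mol, a gap of 0.6 kcal/mol, inside the margin.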